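Start with what sits at the reacting atoms in this drawing, read from left to right: `O=[C:8]=[C:5](F)F.COc1ccccc1C[C:6]#[CH:3]>>COc1ccccc1C[C:6]1=[CH:3][C:5](F)(F)[C:8]1=O`. As drawn, from left to right, this step is a [2+2] cycloaddition of a ketene with an alkyne to a cyclobutenone.

What do you see on the left? The ketene carries two fluorine atoms on C5, and C8 carries the oxygen atom. The alkyne is a terminal one: C3 bears a hydrogen atom, and C6 bears a methylene group. That methylene group links the alkyne to a benzene ring, and the neighbouring ring carbon bears a methoxy group.

What stands on the right? You find one molecule, a cyclobutenone, with a four-membered ring.

Which bonds are new? Two bonds form, and each joins a carbon of the ketene to a carbon of the alkyne. Which end meets which end? The new bond C5-C3 links the carbon with the two fluorine atoms to the carbon with the hydrogen atom. The new bond C8-C6 links the carbon with the oxygen atom to the carbon with the methylene group.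

And what is gone? You can look for a pair of atoms bonded on the left and apart on the right, and you will find none. What is gone is multiple bonding: C5-C8, drawn double in the ketene, drops to a single bond, and C6-C3, drawn triple in the alkyne, is drawn double in the cyclobutenone. On the right, C5 has four single bonds, and C8 is the ketone carbon.

A reaction energy here is the product side's energy less the reactant side's, taken between the separate, relaxed molecules of the two sides; the level is B3LYP-D3(BJ)/def2-SVP in the gas phase, for geometries and harmonic frequencies too; the class is one in which two molecules become one. The correction of this step is +4.0 kcal/mol: its reaction energy is -76.2 kcal/mol in electronic energy and -72.2 kcal/mol with zero-point energy. Zero-point energy is what vibrations hold even at absolute zero, and the correction is its change from the reactant side to the product side; where two molecules join, part of their translation and rotation turns into new vibrations, which add to the product side's zero-point energy. Over all 30,156 computed steps in which two molecules become one, whatever their class, none larger than 28 non-hydrogen atoms, the corrections centre on a median of +4.5 kcal/mol, with four in five between +3.4 kcal/mol and +5.6 kcal/mol; for a similar step of a class not counted here the rule by the count of molecules says: add 4.5 kcal/mol to its electronic reaction energy; margin 1.1 kcal/mol. That count is mostly of cycloadditions, though, and a whole class of any kind can lie outside its margin. The 108 steps counted for this class have their median correction at +3.9 kcal/mol, and four in five of the corrections lie between +3.4 kcal/mol and +5.1 kcal/mol; this step's own correction lies inside that range. The class's rule gives a further step's reaction energy with zero-point energy as its electronic reaction energy plus 3.9 kcal/mol, and its margin is 1.2 kcal/mol, and at least four in five of the counted corrections lie that near the median; both margins are on the correction between the two kinds of energy, neither on the level's own error. For this step the count of molecules alone leads to -71.7 kcal/mol, the calculation to -72.2 kcal/mol: a gap of 0.5 kcal/mol, inside the count's margin of 1.1 kcal/mol. The class's rule, worked likewise: -76.2 kcal/mol plus 3.9 kcal/mol gives -72.3 kcal/mol, and that lies 0.1 kcal/mol from the computed -72.2 kcal/mol, inside the class's margin of 1.2 kcal/mol; on this step the class's rule is the closer of the two.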